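The forecaster judged that the bridge of the bicyclic reactant should be the part to watch. The step as drawn is `CCOC(=O)[C@@H]1[C@@H](C)[C@@H:3]2[C:5](=O)[O:9][C@H:6]1[CH:1]=[CH:2]2>>O=[C:5]=[O:9].CCOC(=O)[C@@H]1[C@@H](C)[CH:3]=[CH:2][CH:1]=[CH:6]1`. The step drawn here, read from left to right, is a retro-Diels-Alder loss of carbon dioxide from the bicyclic adduct of a 2-pyrone and an alkene. In the reactant a six-membered ring of carbon atoms holds a double bond between C1 and C2, and a bridge of C5 and O9 spans C3 and C6. C5 also carries a carbonyl oxygen. The ester group stands on the ring carbon next to C6, and the methyl group stands on the ring carbon next to C3. Along the step C3-C5 and C6-O9 break. C3-C2 and C1-C6 rise to a double bond, C2-C1 drops to a single bond, and O9-C5 rises to a double bond in the carbon dioxide that leaves.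

The forecaster reasoned that the two breaking bonds should differ in character. It argued that the carbon-carbon bond should be the weaker partner and should stretch further at the transition state. The carbon-oxygen bond was thought to keep more of its bonding, on the mistaken premise that the oxygen lone pairs should stabilize partial positive charge developing on C6; O9 is the leaving atom, and it is the double bond between C1 and C2 that would stabilize such a charge. The forecaster reasoned too that C5 should gain stabilization from the approach of the departing fragment to a linear carboxyl arrangement. On the forecaster's reasoning one would expect C3-C5 to be the longer of the two at the transition state, with C6-O9 expected to be shorter. For the barrier the forecaster argued that two sigma bonds should have to break in concert. It reasoned that the diene should repay this effort only once those bonds were largely broken. It reasoned as well that one bond should be well on in its breaking and the other moderately so. The forecaster concluded that an exothermic step with such bonds should have its transition state in the middle of the path.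

Lengths open the account of the calculation. The carbon-carbon bond in the optimised structures has C3-C5 measuring 1.53 Å at the reactant end of the path and C3-C5 measuring 1.76 Å at the transition state. The forecast of 2.30 Å for C3-C5 is 0.54 Å longer than the calculated value. The carbon-oxygen bond in the same structures shows C6-O9 measuring 1.45 Å at the reactant end of the path and C6-O9 measuring 2.20 Å at the transition state. The forecast of 2.00 Å for C6-O9 is 0.20 Å shorter than the calculated value.

Next comes the energy of the step. Barriers are counted from the minimum at the reactant end of the path; unless something else is named they are given in electronic energy, in the gas phase, at ωB97M-V/def2-TZVP//B3LYP-D3(BJ)/def2-SVP. The profile of the step contains a -6.1 kcal/mol reaction energy in electronic energy between the minima at the two ends of the path at ωB97M-V/def2-TZVP//B3LYP-D3(BJ)/def2-SVP in the gas phase. The climb to the saddle point comes out as a barrier of 38.4 kcal/mol in electronic energy above the minimum at the reactant end of the path at ωB97M-V/def2-TZVP//B3LYP-D3(BJ)/def2-SVP in the gas phase. The blind forecast of 30.0 kcal/mol for the barrier in electronic energy above the minimum at the reactant end of the path at ωB97M-V/def2-TZVP//B3LYP-D3(BJ)/def2-SVP in the gas phase lies 8.4 kcal/mol under the calculated value.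

Charges are IAO charges and bond orders are Wiberg bond orders in the IAO basis, at B3LYP-D3(BJ)/def2-SVP. Now the saddle point itself, and how far its bonds have come. The two breaking bonds stand at a C3-C5 bond order of 0.62 at the transition state and a C6-O9 bond order of 0.26. Within the ring the saddle point has a C3-C2 bond order of 1.25, a C1-C6 bond order of 1.44 and a C2-C1 bond order of 1.45. The departing unit of carbon dioxide has an O9-C5 bond order of 1.48. Its oxygen carries -0.35 e on O9 at the reactant end of the path and -0.46 e on O9 at the transition state. Its carbon carries 0.51 e on C5 at the reactant end of the path and 0.53 e on C5 at the transition state. C3-C5 stands at 35% of its change in bond order, and C6-O9 stands at 71% of its change in bond order. At the transition state, C6-O9 is further along than C3-C5. Along the path the bonds change in one stage. The two breaking bonds have made 53% of their change in bond order on average at the transition state, with a synchronicity of 0.66 at the transition state. The blind forecast that the transition state would be central holds: the saddle point is central.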